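`CC(=O)/[CH:1]=[CH:2]/[CH:3]=[CH:8]/C.C[N:7]=[O:4]>>CC(=O)[C@H:1]1[CH:2]=[CH:3][C@@H:8](C)[O:4][N:7]1C`

`C/[CH:8]=[CH:3]/[CH:2]=[CH:1]/C=O.C[N:7]=[O:4]>>C[C@@H:8]1[CH:3]=[CH:2][C@H:1](C=O)[N:7](C)[O:4]1`

Each of the two reactions drawn here, read from left to right, is a hetero-Diels-Alder reaction of a diene with a heterodienophile.

The acetyl member and the formyl member share the same partner and the same four-carbon diene frame. The partner is nitrosomethane, the heterodienophile: N7 carries a methyl group and is double-bonded to O4. The diene is the chain C1, C2, C3, C8, with double bonds at C1-C2 and C3-C8 and a methyl group on C8. In both members, C1-N7 forms and C8-O4 forms, and these two new bonds close a ring of six atoms. No bond breaks outright. C1-C2, C3-C8 and N7-O4 each drop to a single bond, and C2-C3 rises to a double bond.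

The one group that is changed sits on C1, an atom that gains a bond. The acetyl member has an acetyl group there and the formyl member a formyl group; the carbonyl carbon of that group carries a methyl group in the first and a hydrogen in the second. Each product is a ring of C1, C2, C3, C8, O4 and N7, with N7 bonded to O4. Methyl groups stand on N7 and C8, a double bond joins C2 and C3, and C1 keeps its acetyl or formyl group.

No structure is optimised anew for either level: the geometries are those of B3LYP-D3(BJ)/def2-SVP; a gap is called only where it is larger than 1.0 kcal/mol; the numbers compared are electronic energies in the gas phase; for either member a barrier is the height above the separated molecules. Each member's transition state is the exo one; the endo paths are not compared here.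

At M06-2X/def2-TZVP the calculation gives 18.5 kcal/mol for the acetyl member and 19.9 kcal/mol for the formyl member; the acetyl member's is the lower by 1.4 kcal/mol.

At ωB97M-V/def2-TZVP the barrier is 18.8 kcal/mol for the acetyl member and 20.0 kcal/mol for the formyl member: the acetyl member has the lower barrier, by 1.2 kcal/mol.

Between M06-2X/def2-TZVP and ωB97M-V/def2-TZVP the two barriers move by +0.3 kcal/mol (the acetyl member) and +0.1 kcal/mol (the formyl member); with its sign, as the formyl member's barrier less the acetyl member's, the gap reads +1.4 kcal/mol and then +1.2 kcal/mol: a move of 0.2 kcal/mol.

Over 527 counted pairs, made of 530 reactions of this class, a single barrier moves by a median of 0.5 kcal/mol, the gap of a pair by a median of 0.2 kcal/mol, signs left aside; eight of ten gaps stay within 0.4 kcal/mol; of the 379 pairs whose gap is called at M06-2X/def2-TZVP, the order at ωB97M-V/def2-TZVP is the same in 361, the reverse in none and too close to call in 18; this pair is among those counted.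

When a further pair of the class is taken up, what the gap is at M06-2X/def2-TZVP serves as the estimate at ωB97M-V/def2-TZVP, and eight of ten stay within 0.4 kcal/mol of that; against a gap's 0.2 kcal/mol, a barrier's own median move is 0.5 kcal/mol: twice as much or more; these numbers leave aside how near either level comes to the truth.

This pair's gap moves by 0.2 kcal/mol, within the allowance of 0.4 kcal/mol; the acetyl member has the lower barrier at M06-2X/def2-TZVP and at ωB97M-V/def2-TZVP alike: the order holds.

How often such an estimate holds was counted on some computed cases of the class; for further cases it may hold less often.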